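What changes between the two sides of this step, and how far does its number depend on the method behind it?

Let us start from the drawing, `F[C:5]F.C[C:2](C)=[CH:9]C1OCCO1>>C[C:2]1(C)[C:5](F)(F)[C@@H:9]1C1OCCO1`, and from the groups at the reacting atoms. C5 bears two fluorine atoms. C2 bears two methyl groups. C9 bears one hydrogen and a carbon of a five-membered ring; that ring carbon is joined to both oxygen atoms of the ring, and two methylene carbons complete it.

As drawn, from left to right, this step is an addition of a singlet carbene to an alkene (cyclopropanation).

On the left stand two molecules. In the carbene, C5 has two bonds and no formal charge. The other molecule is the alkene, with its double bond between C2 and C9 and the oxygen-bearing ring bonded directly to C9. On the right stands one molecule, the product, whose three-membered ring is made up of C2, C5 and C9. Two bonds form, C5-C2 and C5-C9, each from the carbene carbon to an alkene carbon. C2-C9 drops to a single bond, and none of the bonds drawn on the left is gone. C9 now has four different partners, and the product is drawn with one definite configuration at that atom.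

Only the level of the energy changes: the geometries are those of B3LYP-D3(BJ)/def2-SVP; the comparison is of electronic energies in the gas phase; reaction energies are differences between the separate, relaxed molecules of the two sides. From M06-2X/def2-TZVP to ωB97M-V/def2-TZVP this step's reaction energy goes from -54.3 kcal/mol to -51.1 kcal/mol, a shift of +3.2 kcal/mol. Over 134 counted steps of this class, the median shift is +2.9 kcal/mol, with eight of ten between +2.3 kcal/mol and +3.4 kcal/mol; this step is among those counted and lies inside that span. On a further step of the class, the estimate of the reaction energy at ωB97M-V/def2-TZVP is the value at M06-2X/def2-TZVP plus 2.9 kcal/mol, give or take 0.6 kcal/mol (how far the span above reaches from its median); that margin is on the change of level alone. For this step the rule yields -54.3 kcal/mol plus 2.9 kcal/mol, that is -51.4 kcal/mol; at ωB97M-V/def2-TZVP the calculation gives -51.1 kcal/mol; the difference, 0.3 kcal/mol, is inside the margin.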